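`CCC/[C:1](C)=[S+:3]/[O-:5].CC(C)[C:6]#[CH:2]>>CCC[C@@:1]1(C)[S:3][O:5][CH:2]=[C:6]1C(C)C`

`CCC/[C:1](C)=[S+:3]/[O-:5].c1cncc([C:6]#[CH:2])c1>>CCC[C@:1]1(C)[S:3][O:5][CH:2]=[C:6]1c1cccnc1`

Read from left to right, both reactions drawn here are of one class: each is a 1,3-dipolar cycloaddition of a sulfine (a thiocarbonyl oxide) to an alkyne.

The single change between the two structures is the group on C6: an isopropyl group in the isopropyl member, a 3-pyridyl group in the 3-pyridyl member. The isopropyl group is joined to C6 through its central carbon, which carries two methyl groups and one hydrogen. The 3-pyridyl group is a six-membered pyridine ring joined to C6 through a ring carbon one atom removed from the ring nitrogen. C6 is one of the two alkyne carbons, and the changed group sits directly on this atom, which gains a bond in the reaction. The other alkyne carbon, C2, is terminal and carries a hydrogen. The sulfine is the same in both members: C1 bears a methyl group and a propyl group and is doubly bonded to S3, and S3, formally positive, bears O5, formally negative. In both members two bonds form, C1-C6 and O5-C2. None of the drawn bonds breaks: C1-S3 drops to a single bond, and the triple bond C6-C2 becomes a double bond. Each product is an uncharged ring of five atoms, in the sequence C1, S3, O5, C2, C6. In this ring C1 is a stereocentre bearing the methyl and propyl groups, C2 bears the hydrogen, and C6 bears the isopropyl or 3-pyridyl group.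

No lower barrier is named where the two lie within 1.0 kcal/mol; the numbers compared are barriers at B3LYP-D3(BJ)/def2-SVP in the gas phase; the zero of both barriers is the separated molecules; both kinds of energy rest on the geometries computed at B3LYP-D3(BJ)/def2-SVP, and the harmonic frequencies are computed there too; 298.15 K and 1 atm, ideal gas, are the conditions of the free energies; the free energy, unlike the electronic energy, counts that two separate molecules give up free motion to reach one saddle point.

The barriers in electronic energy are 15.9 kcal/mol for the isopropyl member and 12.3 kcal/mol for the 3-pyridyl member; between the two lies a gap of 3.6 kcal/mol, the 3-pyridyl member being the lower.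

In free energy the calculation gives 30.8 kcal/mol for the isopropyl member and 26.6 kcal/mol for the 3-pyridyl member: the two lie 4.2 kcal/mol apart, and the 3-pyridyl member has the lower barrier.

The change from electronic energy to free energy moves the isopropyl member's barrier by +14.9 kcal/mol and the 3-pyridyl member's by +14.3 kcal/mol; the 3-pyridyl member's barrier less the isopropyl member's makes a gap of -3.6 kcal/mol before the change and of -4.2 kcal/mol after, a move of 0.6 kcal/mol.

Across 562 counted pairs of 457 reactions in this class, by size, the median move is 13.5 kcal/mol for a barrier and 0.4 kcal/mol for a gap, and eight gaps of ten move by 0.7 kcal/mol or less; counted over the 276 pairs whose gap is called in electronic energy: the same order in free energy in 221, the other order in none, too close to call in 55; the count takes in this pair too.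

With a further pair of the class in view, the gap in free energy is estimated as the gap in electronic energy, plus or minus 0.7 kcal/mol in eight cases of ten; a barrier by itself moves by 13.5 kcal/mol in the median, at least twice as far as a gap (0.4 kcal/mol); what is counted is what the change of the kind of energy does to a pair's gap, not the error of the harmonic treatment.

This pair's own move of the gap, 0.6 kcal/mol, lies within the 0.7 kcal/mol that covers eight cases of ten; the order of the two holds, with the 3-pyridyl member the lower in electronic energy as in free energy.

How often such an estimate holds was counted on some computed cases of the class; for further cases it may hold less often.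

The def2-SVP basis is too small for the bonds of oxidised sulfur. On the same geometries the more reliable ωB97M-V/def2-TZVP gives electronic barriers of 26.1 kcal/mol for the isopropyl member and 23.8 kcal/mol for the 3-pyridyl member.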